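What can be said about this barrier before anything is computed for this molecule? Start with the drawings and see which bonds have to move.

The reactant is `[H]/N=[C:7](\[NH-:5])[N@@+:8]1(N)C[C:2]1=C`. N8 is a ring nitrogen with a formal positive charge, and it sits in a three-membered ring next to C2 and a methylene carbon. C2 carries a methylene group outside the ring, joined by a double bond. N8 also holds an amino group and the carbon C7. C7 has an imine nitrogen on one side and N5 on the other, and N5 bears the formal negative charge. The product is `[H]/N=[C:7]1\[NH:5][C:2](=C)C[N:8]1N`, a five-membered ring with no formal charges drawn.

Comparing the two drawings: N5-C2 forms and N8-C2 breaks. So C2 is handed over from N8 to N5, with C7 as the bridge between the two nitrogens. The small ring opens and the atoms N5 and C7 are taken into the new ring. The reacting atoms N5, C7, N8 and C2 form a ring of four atoms at the transition state. Plus and minus charges of the reactant are gone in the product as drawn.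

How high is the climb, and what lies at the other end? Convention for these notes: the level is ωB97M-V/def2-TZVP//B3LYP-D3(BJ)/def2-SVP in the gas phase and the energies are given in electronic energy, unless something else is named; a barrier is counted from the minimum at the reactant end of the path. For this molecule the computed path has a barrier of 24.3 kcal/mol in electronic energy above the minimum at the reactant end of the path at ωB97M-V/def2-TZVP//B3LYP-D3(BJ)/def2-SVP in the gas phase. Across the whole step the result is a reaction energy of -72.5 kcal/mol in electronic energy between the minima at the two ends of the path at ωB97M-V/def2-TZVP//B3LYP-D3(BJ)/def2-SVP in the gas phase. On the position of the saddle point along the path, the saddle point is early.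

Now back to the opening question. What was available beforehand is a class of related reactions. By what are they one class, and how many were counted?

The class is defined by the bonds that form, break and change their bond order (N5-C2 forms, N8-C2 breaks, and N5-C7 and N8-C7 change their bond order), by one reactant molecule and by the RGD1 data set, computed anew at B3LYP-D3(BJ)/def2-SVP; nothing else is shared by rule. The numbers of the class are counted over 38 of the reactions of this class from the RGD1 data set that we have computed anew, each with a path of our own that joins its two ends.

The anchor is a median barrier of the class of 57.8 kcal/mol in electronic energy above the minimum at the reactant end of the path. How far does that anchor get for this case? Here the class card's estimate of 58.4 kcal/mol for the barrier in electronic energy above the minimum at the reactant end of the path at ωB97M-V/def2-TZVP//B3LYP-D3(BJ)/def2-SVP in the gas phase, made without this reaction, came out 34.1 kcal/mol too high. How reliable is the card in its own test? Its record is a mean absolute error of 16.0 kcal/mol for the card's own estimate of the barrier in electronic energy (the median of the other members), each member left out in turn. Also, for 11% of the members the left-out estimate lies within two kcal/mol of the calculated barrier.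

Note to self: the median is a number of the class, the estimate is no calculation of this molecule, and only the barrier above belongs to this molecule.

Last, the lengths. Where do the forming and breaking bonds stand at the saddle points of the class? For the forming bond the card has a median N5-C2 length of 1.72 Å at the transition states of the class, with a spread between a 10th-percentile N5-C2 length of 1.57 Å and a 90th-percentile N5-C2 length of 2.02 Å. For the breaking bond there is a 10th-percentile N8-C2 length of 1.58 Å. Applied to the forming bond, the class card's estimate of 1.72 Å for N5-C2 at the transition state, made without this reaction, came out 0.29 Å too short. Applied to the breaking bond, the class card's estimate of 1.75 Å for N8-C2 at the transition state, made without this reaction, came out 0.08 Å too long. This reaction's own saddle point has lengths of 2.01 Å for N5-C2 and 1.67 Å for N8-C2 at the transition state.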